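We start at the board with the groups that sit on or next to the reacting atoms, and we write the whole step out: `C[C:5](=[CH2:1])[C-:9](c1ccc([N+](=O)[O-])cc1)[N+:6](C)=[CH2:4]>>C[C:5]1=[C:9](c2ccc([N+](=O)[O-])cc2)[N:6](C)[CH2:4][CH2:1]1`. C9 carries a formal negative charge and a para-nitrophenyl group, and its two other neighbours are N6 and C5. N6 carries a formal positive charge and a methyl group, and it is doubly bonded to the methylene end C4. C5 carries a methyl group and is doubly bonded to the second methylene end, C1. So the chain runs C1, C5, C9, N6, C4, with a methylene carbon at each of its two ends.

As drawn, from left to right, this step is a 1,5-electrocyclisation of a C-vinyl azomethine ylide.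

Now we read the changes off the drawing. C4-C1 forms, and it closes a ring of five atoms: C1, C5, C9, N6 and C4. C9-C5 rises to a double bond. C5-C1 drops to a single bond, and so does N6-C4. In the product as drawn, C9 and N6 carry no formal charge.

That leaves us with open questions. How high is the saddle point on the way to that ring? How much energy lies between the reactant and the product? And how far do those numbers differ from one level of theory to the next?

We begin with the level of the geometries. The saddle point and the minima on both sides were optimised at B3LYP-D3(BJ)/def2-SVP, and every other level we discuss is a single point on those geometries. Here the level is B3LYP-D3(BJ)/def2-SVP in the gas phase, energies are told in electronic energy and a barrier is measured from the reactant at its lowest located minimum, save where something else is named. For this step, the calculation gives a 12.6 kcal/mol barrier at B3LYP-D3(BJ)/def2-SVP in the gas phase, in electronic energy, above the reactant at its lowest located minimum. Beside it on the board goes a reaction energy of -41.4 kcal/mol at B3LYP-D3(BJ)/def2-SVP in the gas phase, in electronic energy, between the reactant and the product, each at its lowest located minimum.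

Next we write up B3LYP/def2-SVP, which has the same basis set and leaves out the dispersion term. The saddle point now carries a 12.7 kcal/mol barrier at B3LYP/def2-SVP//B3LYP-D3(BJ)/def2-SVP in the gas phase, in electronic energy, above the reactant at its lowest located minimum. For the step as a whole, we note a reaction energy of -42.4 kcal/mol at B3LYP/def2-SVP//B3LYP-D3(BJ)/def2-SVP in the gas phase, in electronic energy, between the reactant and the product, each at its lowest located minimum. At B3LYP-D3(BJ)/def2-SVP, in electronic energy, the D3(BJ) dispersion term moves the barrier, counted from the reactant at its lowest located minimum, by 0.1 kcal/mol: the two values count as about the same.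

Then we turn from one basis set to another and take up B3LYP-D3(BJ)/def2-TZVP. The single points yield a 13.3 kcal/mol barrier at B3LYP-D3(BJ)/def2-TZVP//B3LYP-D3(BJ)/def2-SVP in the gas phase, in electronic energy, above the reactant at its lowest located minimum. The product side of the ledger shows a reaction energy of -38.9 kcal/mol at B3LYP-D3(BJ)/def2-TZVP//B3LYP-D3(BJ)/def2-SVP in the gas phase, in electronic energy, between the reactant and the product, each at its lowest located minimum. Set against B3LYP-D3(BJ)/def2-SVP, B3LYP-D3(BJ)/def2-TZVP//B3LYP-D3(BJ)/def2-SVP moves the barrier, counted from the reactant at its lowest located minimum, by 0.7 kcal/mol: the two values count as about the same; both barriers are in electronic energy in the gas phase.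

One functional remains for the board, in ωB97M-V/def2-TZVP. Its single points give us an 11.4 kcal/mol barrier at ωB97M-V/def2-TZVP//B3LYP-D3(BJ)/def2-SVP in the gas phase, in electronic energy, above the reactant at its lowest located minimum. We write next to that a reaction energy of -49.3 kcal/mol at ωB97M-V/def2-TZVP//B3LYP-D3(BJ)/def2-SVP in the gas phase, in electronic energy, between the reactant and the product, each at its lowest located minimum. Set against B3LYP-D3(BJ)/def2-SVP, ωB97M-V/def2-TZVP//B3LYP-D3(BJ)/def2-SVP lowers the barrier, counted from the reactant at its lowest located minimum, by 1.2 kcal/mol; both barriers are in electronic energy in the gas phase.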